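The 2-furyl member: `CC(C)/[CH:8]=[S+:6]/[O-:1].c1coc([CH:2]=[CH2:5])c1>>CC(C)[C@@H:8]1[S:6][O:1][CH2:5][C@H:2]1c1ccco1`. The cyclopropyl member: `CC(C)/[CH:8]=[S+:6]/[O-:1].C1CC1[CH:2]=[CH2:5]>>CC(C)[C@@H:8]1[S:6][O:1][CH2:5][C@H:2]1C1CC1`.

Read from left to right, both reactions drawn here are of one class: each is a 1,3-dipolar cycloaddition of a sulfine (a thiocarbonyl oxide) to an alkene.

Both reactions start from the same sulfine, and in both the alkene has the same reacting end. The sulfine is a chain of three atoms: C8, carrying an isopropyl group and a hydrogen, is double-bonded to S6, and S6 is bonded to O1, with the positive charge drawn on S6 and the negative charge on O1. The other molecule is an alkene: C2 carries one hydrogen and the varied group, and C5 is the bare methylene end. In both members, two bonds form: C8-C2 and O1-C5. C8-S6 drops to a single bond, and C2-C5 drops to a single bond. Nothing leaves either molecule, and the drawn charges are gone in the product. The one group that is changed sits directly on C2, an atom that gains a bond. In the 2-furyl member it is a five-membered ring of four carbons and one oxygen, joined to C2 through the carbon beside that oxygen. In the cyclopropyl member it is a three-carbon ring. Each product is a saturated five-membered ring running C8, S6, O1, C5, C2, with the isopropyl group on C8 and the changed group on C2.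

Every barrier below is an electronic energy at B3LYP-D3(BJ)/def2-SVP; the geometries come from the gas phase for both media; the two barriers have the same kind of zero: the separated molecules; which barrier is the lower is said only for gaps over 1.0 kcal/mol.

In the gas phase the calculation gives 9.8 kcal/mol for the 2-furyl member and 12.2 kcal/mol for the cyclopropyl member, a gap of 2.4 kcal/mol with the 2-furyl member as the lower.

The 2-furyl member's barrier stands at 12.8 kcal/mol and the cyclopropyl member's at 14.5 kcal/mol in a conductor-like polarizable continuum model of acetonitrile: the two lie 1.7 kcal/mol apart, and the 2-furyl member has the lower barrier.

Going from the gas phase to the conductor-like model of acetonitrile, the barrier of the 2-furyl member moves by +3.0 kcal/mol, that of the cyclopropyl member by +2.3 kcal/mol; taken as the cyclopropyl member's barrier less the 2-furyl member's, the gap is +2.4 kcal/mol in the gas phase and +1.7 kcal/mol in the conductor-like model of acetonitrile, a move of 0.7 kcal/mol.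

Across 436 counted pairs of 356 reactions in this class, a single barrier moves by a median of 2.2 kcal/mol, the gap of a pair by a median of 0.7 kcal/mol, signs left aside; eight of ten gaps stay within 1.1 kcal/mol; 297 of the pairs have a gap that is called in the gas phase: in the conductor-like model of acetonitrile the order is kept in 252 of these, turned round in none and too close to call in 45; the count takes in this pair too.

If a further pair of this class is in question, the gap in the gas phase stands for the gap in the conductor-like model of acetonitrile, give or take 1.1 kcal/mol in eight cases of ten; a barrier by itself moves by 2.2 kcal/mol in the median, at least twice as far as a gap (0.7 kcal/mol); these numbers are on the change of medium alone, not on how true the continuum model is.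

For this pair the gap's move is 0.7 kcal/mol: within the 1.1 kcal/mol that covers eight cases of ten; the pair's order holds: the 2-furyl member has the lower barrier in the gas phase and in the conductor-like model of acetonitrile.

How often such an estimate holds was counted on some computed cases of the class; for further cases it may hold less often.

Each member's transition state is the exo one; the endo paths are not compared here. Oxidised sulfur needs a larger basis than def2-SVP. Outside that comparison, on the same geometries, the more reliable ωB97M-V/def2-TZVP gives gas-phase barriers of 21.2 kcal/mol for the 2-furyl member and 23.4 kcal/mol for the cyclopropyl member.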